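`C/[C:6](C1OCCO1)=[S+:1]\[O-:4].O=C[CH:3]=[CH2:9]`

We start with what sits on the board. C6 carries a methyl group and a dioxolane ring and is double-bonded to S1, and S1 bears the formal positive charge while its neighbour O4 bears the negative one. In the other partner C3 carries the aldehyde group and C9 is a bare methylene end. Here is the reaction as drawn: `C/[C:6](C1OCCO1)=[S+:1]\[O-:4].O=C[CH:3]=[CH2:9]>>C[C@:6]1(C2OCCO2)[S:1][O:4][C@H:3](C=O)[CH2:9]1`.

As drawn, from left to right, this step is a 1,3-dipolar cycloaddition of a sulfine (a thiocarbonyl oxide) to an alkene.

C6-C9 forms and O4-C3 forms, and a five-membered ring closes through C6, S1, O4, C3 and C9.

How high is the climb, judging from the drawing alone? The forecaster reasoned that the aldehyde group would lower the acceptor orbital of the alkene. It reasoned that this should ease the barrier. The forecaster expected a cost at C6 on its way to a quaternary carbon. It expected a further cost from the dipole losing its delocalization. For the overall energy the forecaster reasoned that two new sigma bonds should outweigh the two pi-type interactions traded away. It expected a weak sulfur-oxygen single bond in the product and a sulfine giving up stabilization to hold the gain in check.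

Now we fix our convention: unless something else is named, an energy here is an electronic energy at ωB97M-V/def2-TZVP on geometries from B3LYP-D3(BJ)/def2-SVP in the gas phase, and a barrier is counted from the separated molecules. For the saddle point the calculation gives a barrier in electronic energy above the separated molecules at ωB97M-V/def2-TZVP//B3LYP-D3(BJ)/def2-SVP in the gas phase that comes to 21.0 kcal/mol. The blind forecast of 17.0 kcal/mol for the barrier in electronic energy above the separated molecules at ωB97M-V/def2-TZVP//B3LYP-D3(BJ)/def2-SVP in the gas phase was 4.0 kcal/mol too low.

Let us walk up the ladder of energies. The first rung is a barrier in electronic energy with zero-point energy above the separated molecules at ωB97M-V/def2-TZVP//B3LYP-D3(BJ)/def2-SVP in the gas phase that comes to 22.7 kcal/mol. The next rung is a barrier in enthalpy above the separated molecules at ωB97M-V/def2-TZVP//B3LYP-D3(BJ)/def2-SVP in the gas phase that comes to 21.9 kcal/mol.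

The free energy of activation is the free-energy difference between the saddle point and the starting state, the quantity that enters the rate constant in transition-state theory. Here we arrive at a barrier in free energy (harmonic, 1 atm) above the separated molecules at ωB97M-V/def2-TZVP//B3LYP-D3(BJ)/def2-SVP in the gas phase that comes to 36.0 kcal/mol. The low modes get their own treatment in a barrier in free energy (low modes after Grimme, 1 atm) above the separated molecules at ωB97M-V/def2-TZVP//B3LYP-D3(BJ)/def2-SVP in the gas phase that comes to 36.4 kcal/mol. Moving the standard state, we reach a barrier in free energy (harmonic, 1 M) above the separated molecules at ωB97M-V/def2-TZVP//B3LYP-D3(BJ)/def2-SVP in the gas phase that comes to 34.1 kcal/mol, and with both changes a barrier in free energy (low modes after Grimme, 1 M) above the separated molecules at ωB97M-V/def2-TZVP//B3LYP-D3(BJ)/def2-SVP in the gas phase that comes to 34.5 kcal/mol.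

Where do we start the count? Next on the board we write a barrier in electronic energy above the complex of the two partners at ωB97M-V/def2-TZVP//B3LYP-D3(BJ)/def2-SVP in the gas phase that comes to 26.0 kcal/mol. Beside it stands a barrier in free energy (harmonic, 1 atm) above the complex of the two partners at ωB97M-V/def2-TZVP//B3LYP-D3(BJ)/def2-SVP in the gas phase that comes to 29.5 kcal/mol. Counted from the complex of the two partners the barrier in electronic energy at B3LYP-D3(BJ)/def2-SVP in the gas phase is 8.4 kcal/mol higher than counted from the separated molecules. Keep basis-set superposition in mind: with a double-zeta basis, partners that sit close use each other's basis functions, so the complex and the saddle point both come out a few kcal/mol too low relative to the separated molecules.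

Where does the step lead? We write down a reaction energy of -35.0 kcal/mol in electronic energy between the separate, relaxed molecules of the two sides at ωB97M-V/def2-TZVP//B3LYP-D3(BJ)/def2-SVP in the gas phase. The blind forecast of -27.0 kcal/mol for the reaction energy in electronic energy between the separate, relaxed molecules of the two sides at ωB97M-V/def2-TZVP//B3LYP-D3(BJ)/def2-SVP in the gas phase was 8.0 kcal/mol too high. The path itself has a reaction energy of -25.5 kcal/mol in electronic energy between the minima at the two ends of the path at ωB97M-V/def2-TZVP//B3LYP-D3(BJ)/def2-SVP in the gas phase. The last line on the board carries a reaction energy of -29.1 kcal/mol in electronic energy between the minima at the two ends of the path at B3LYP-D3(BJ)/def2-SVP in the gas phase.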